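`CC(=O)c1cc(C)c[n:5]c1.C[C:8]1(C(F)(F)F)[O:4][O:9]1`

The reacting nitrogen, N5, stands in a pyridine ring between two ring carbons that each bear hydrogen, and the reacting carbon of the other molecule, C8, bears a methyl group and a trifluoromethyl group. As drawn, the step reads `CC(=O)c1cc(C)c[n:5]c1.C[C:8]1(C(F)(F)F)[O:4][O:9]1>>CC(=O)c1cc(C)c[n+:5]([O-:4])c1.C[C:8](C(F)(F)F)=[O:9]`. As drawn, from left to right, this step is an oxidation of a pyridine at nitrogen to its N-oxide by a dioxirane.

Two molecules stand on the left. The pyridine `CC(=O)c1cncc(C)c1` is a six-membered ring with one nitrogen; it carries an acetyl group and a methyl group, each on a ring carbon one atom removed from the nitrogen, and the ring carbon between those two substituted carbons bears hydrogen. The dioxirane `C[C:8]1(C(F)(F)F)[O:4][O:9]1` is a three-membered ring of one carbon and two oxygens, and the two oxygens are bonded to each other. In this ring, C8 is bonded to both O4 and O9 and bears no hydrogen.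

Two molecules stand on the right as well. The ring product is `CC(=O)c1cc(C)c[n+:5]([O-:4])c1`, in which N5 has three neighbours and a formal positive charge, and O4 has N5 as its one neighbour and a formal negative charge. The second product is the ketone `C[C:8](=[O:9])C(F)(F)F`, with C8 as its carbonyl carbon and O9 as its carbonyl oxygen. O4 passes from the dioxirane to N5. N5-O4 forms, O4-O9 breaks and O4-C8 breaks. O9-C8 rises to a double bond.

The two levels differ in how the energy is computed, not in the structures: the geometries are those of B3LYP-D3(BJ)/def2-SVP; by reaction energy is meant the difference between the separate, relaxed molecules of the two sides; electronic energies in the gas phase are used throughout. From B3LYP-D3(BJ)/def2-SVP to ωB97M-V/def2-TZVP this step's reaction energy goes from -33.4 kcal/mol to -27.1 kcal/mol: a shift of +6.3 kcal/mol. In this class, with 36 steps counted, shifts run from +6.2 kcal/mol to +7.7 kcal/mol in eight cases of ten, with a median of +6.8 kcal/mol; this step is among those counted and lies inside that span. For a further step in this class, add 6.8 kcal/mol to the value at B3LYP-D3(BJ)/def2-SVP, and the result estimates that step's reaction energy at ωB97M-V/def2-TZVP, usually to within 0.9 kcal/mol, as far as that span reaches from the median; it is the shift's spread that the margin measures: how near either level comes to the true value is another matter. For this step the rule yields -33.4 kcal/mol plus 6.8 kcal/mol, that is -26.6 kcal/mol; at ωB97M-V/def2-TZVP the calculation gives -27.1 kcal/mol; the difference, 0.5 kcal/mol, is inside the margin; the rule aside, 6.3 kcal/mol separates the value at B3LYP-D3(BJ)/def2-SVP from the value at ωB97M-V/def2-TZVP.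

How often such an estimate holds was counted on some computed cases of the class; for further cases it may hold less often.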